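What do these two molecules become, and which of their atoms join? Let us go through it slowly, starting with the groups at the reacting atoms, which can be read straight from the drawing: `CO[C:6]1=[CH:3][CH:9]=[CH:4]C1.N#C/[CH:2]=[CH:1]/Cl>>CO[C@@:6]12C[C@@H:4]([CH:9]=[CH:3]1)[C@@H:2](C#N)[C@@H:1]2Cl`. The step drawn here, read from left to right, is a Diels-Alder reaction.

The diene `CO[C:6]1=[CH:3][CH:9]=[CH:4]C1` is a five-membered carbon ring. Its double bonds run from C6 to C3 and from C9 to C4, and a methylene carbon closes the ring between C4 and C6. A methoxy group sits on C6, one end of the diene, while C4, the other end, carries a hydrogen. C3 and C9, the two inner carbons, carry a hydrogen each. The partner `N#C/[CH:2]=[CH:1]/Cl` is a two-carbon alkene: C1 carries a chlorine atom and a hydrogen, and C2 carries a cyano group and a hydrogen.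

The right-hand side is one molecule, `CO[C@:6]12[CH:3]=[CH:9][C@H:4](C1)[C@@H:2](C#N)[C@@H:1]2Cl`, and two new bonds appear in it. C6-C1 forms, which ties the methoxy-bearing carbon to the chlorine-bearing one, and C4-C2 forms, which ties the other diene end to the cyano-bearing carbon. C6-C3 drops to a single bond, as do C9-C4 and C1-C2, and C3-C9 rises to a double bond. C1, C2, C4, C9, C3 and C6 now make a six-membered ring, bridged between C4 and C6 by the methylene carbon. C6, C4, C2 and C1 are drawn as stereocentres.

One set of geometries, optimised at B3LYP-D3(BJ)/def2-SVP, serves both levels; each reaction energy is taken between the separate, relaxed molecules of the two sides; electronic energies in the gas phase are used throughout. At B3LYP/def2-SVP this step's reaction energy is -13.9 kcal/mol; at B3LYP-D3(BJ)/def2-SVP it is -24.6 kcal/mol: the reaction energy shifts by -10.7 kcal/mol. For this class (4,069 counted steps), the median shift is -9.3 kcal/mol and eight of ten fall between -11.3 kcal/mol and -7.7 kcal/mol; this step is among those counted and lies inside that span. On a further step of the class, the class's rule gives that step's reaction energy at B3LYP-D3(BJ)/def2-SVP as the one at B3LYP/def2-SVP less 9.3 kcal/mol, usually to within 2.0 kcal/mol (how far that span reaches from its median); what the margin covers is the shift's spread among the counted steps, not the error of either level. For this step the rule yields -13.9 kcal/mol less 9.3 kcal/mol, that is -23.2 kcal/mol; the calculation at B3LYP-D3(BJ)/def2-SVP has -24.6 kcal/mol; the difference, 1.4 kcal/mol, is inside the margin.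

How often such an estimate holds was counted on some computed cases of the class; for further cases it may hold less often.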